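In `[CH:3]#[N+:2][CH2-:1].C[C:9](C)=[CH:8]C=O>>C[C:9]1(C)[CH2:1][N:2]=[CH:3][C@H:8]1C=O`, the bonds to be made are C3-C8 and C1-C9, and no bond breaks outright. The step drawn here, read from left to right, is a 1,3-dipolar cycloaddition of a nitrile ylide to an alkene. The nitrile ylide `[CH:3]#[N+:2][CH2-:1]` is a chain of three heavy atoms. C3, a carbon bearing one hydrogen, is joined by a triple bond to N2, which carries a formal positive charge, and N2 is joined by a single bond to C1, a methylene end with a formal negative charge. The two ends of this chain, C3 and C1, are the atoms that take up the new bonds, and N2 stands between them. The alkene `C[C:9](C)=[CH:8]C=O` is an aldehyde whose carbon-carbon double bond stands next to the formyl group. As drawn, C8 bears one hydrogen and the formyl group, whereas C9 bears two methyl groups and no hydrogen. The labels fix the pairing: C3, the hydrogen-bearing end of the ylide, is joined to C8, the carbon with the formyl group, and C1, the methylene end, is joined to C9, the carbon with the two methyl groups. C8-C9 drops to a single bond. The formyl group and the two methyl groups stay outside the bond changes as drawn. New in the product `C[C:9]1(C)[CH2:1][N:2]=[CH:3][C@H:8]1C=O` is a five-membered ring of C1, N2, C3, C8 and C9 that carries no formal charge. In it, C3 is doubly bonded to N2 and keeps its hydrogen, and C8 is a stereocentre. Both barriers are electronic energies in the gas phase, counted from the separated molecules, on geometries from B3LYP-D3(BJ)/def2-SVP. At M06-2X/def2-TZVP this step's barrier is 5.8 kcal/mol, at ωB97M-V/def2-TZVP 5.9 kcal/mol: a move by +0.1 kcal/mol. The 104 steps of its class computed alike show -0.2 kcal/mol in the median for that change, eight of ten between -0.5 kcal/mol and +0.1 kcal/mol: this step lies at the upper edge of that span. Between M06-2X/def2-TZVP and ωB97M-V/def2-TZVP the class's median move is small, -0.2 kcal/mol: on a next step of this class computed alike it is the allowance that counts: 0.3 kcal/mol around the barrier at M06-2X/def2-TZVP with the median added, as in eight of ten or more of these steps. On this step itself 5.8 kcal/mol with the median added gives 5.6 kcal/mol, 0.3 kcal/mol from the 5.9 kcal/mol at ωB97M-V/def2-TZVP: within that allowance; with nothing added the two barriers lie 0.1 kcal/mol apart; this step is itself among the 104 steps counted.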